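`CO[B:5](OC)[CH2:7]/[CH:9]=[CH:3]\C.C[CH:8]=[O:6]`

Which bonds have to be made and broken, C3-C8 and B5-O6 on the one hand and C7-B5 on the other, in `CO[B:5](OC)[CH2:7]/[CH:9]=[CH:3]\C.C[CH:8]=[O:6]>>CO[B:5](OC)[O:6][C@@H:8](C)[C@@H:3](C)[CH:9]=[CH2:7]`, and how high is the barrier of that step?

The step drawn here, read from left to right, is an allylboration of an aldehyde.

Let us take the two molecules in turn. The boron compound is `CO[B:5](OC)[CH2:7]/[CH:9]=[CH:3]\C`. Its boron atom, B5, carries two methoxy groups through their oxygens and also the methylene carbon C7. C7 is joined by a single bond to C9, and C9 is joined by a double bond to C3. C9 carries one hydrogen, C3 carries one hydrogen and a methyl group, and as drawn C7 and that methyl group stand on the same side of the C3-C9 double bond. The other molecule is acetaldehyde, `C[CH:8]=[O:6]`. Its carbonyl carbon C8 carries a methyl group and a hydrogen, and its oxygen O6 is joined to C8 by a double bond.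

Two bonds form in this step. C3-C8 is a new carbon-carbon bond between the alkene carbon that bears the methyl group and the carbonyl carbon, and B5-O6 is a new bond from boron to the carbonyl oxygen. One bond breaks: C7-B5 is lost. C3-C9 drops to a single bond, C9-C7 rises to a double bond, and O6-C8 drops to a single bond. At the saddle point B5, O6, C8, C3, C9 and C7 form a ring of six atoms, in the shape of a chair.

The product is the open chain `[CH2:7]=[CH:9][C@H:3](C)[C@H:8](C)[O:6][B:5](OC)OC`. C3 and C8 are now stereocentres, each with a methyl group and a hydrogen, C7 is a methylene end, and B5 bears three oxygens.

Counted from the complex of the two partners: electronic energies, gas phase, geometries from B3LYP-D3(BJ)/def2-SVP throughout. At B3LYP-D3(BJ)/def2-SVP the saddle point lies 0.4 kcal/mol below the separated molecules and above the complex to which they first bind, 9.7 kcal/mol below them: the barriers here count from that complex. One caution: in a basis of this size each partner borrows the other's basis functions once the two are close, which lowers the complex and the transition state by a few kcal/mol against the separated molecules (basis-set superposition). This step's barrier reads 9.3 kcal/mol at B3LYP-D3(BJ)/def2-SVP and 12.0 kcal/mol at ωB97M-V/def2-TZVP, a move by +2.7 kcal/mol. Among the 112 steps of its class computed alike the median move is +3.5 kcal/mol; between +2.6 kcal/mol and +4.8 kcal/mol lie eight of ten: this step lies inside that span. What to allow for on a next step of this class computed alike: 1.3 kcal/mol around the barrier at B3LYP-D3(BJ)/def2-SVP with the class's median added, as in eight of ten or more of these steps. On this step itself 9.3 kcal/mol with the median added gives 12.8 kcal/mol, 0.8 kcal/mol from the 12.0 kcal/mol at ωB97M-V/def2-TZVP: within that allowance; without the median added the miss is 2.7 kcal/mol; this step is itself among the 112 steps counted.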